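Question: for the fragmentation `C[C:3](=[O:2])[NH:6][CH2:1][CH3:9]>>[CH2:9]=[CH2:1].[H]/[N:6]=[C:3](\C)[OH:2]`, describe how the bonds change along the path, where the transition state lies and how high the barrier is.

Start with the structure as drawn. The reactant `[CH3:9][CH2:1][NH:6][C:3](C)=[O:2]` is a secondary amide. The carbonyl carbon C3 carries a methyl group, the oxygen O2 and the nitrogen N6. N6 bears one hydrogen and an ethyl group, whose methylene carbon C1 is attached to nitrogen and whose terminal carbon C9 holds the hydrogen H9. The products are `[CH2:9]=[CH2:1]` and `[H]/[N:6]=[C:3](\C)[OH:2]`. To get there, O2-H9 forms, C9-H9 breaks and C1-N6 breaks. C9-C1 rises to a double bond, N6-C3 rises to a double bond, and C3-O2 drops to a single bond. The reacting atoms O2, C3, N6, C1, C9 and H9 form a ring of six atoms at the transition state.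

What would one expect from the structures alone? The forecaster reasoned that the bond from nitrogen to the ethyl group is strong, and it reasoned that nitrogen is a poor leaving partner. The forecaster judged the carbonyl oxygen a middling acceptor for the hydrogen, and it thought that the product pair lies above the amide in energy. Both points should push the barrier up. The forecaster inferred from the same energy argument that the transition state would look like the products, so a late one was expected. The hydrogen was thought to be the lighter and easier thing to move, so O2-H9 should change ahead of C1-N6. The forecaster pictured a single energy maximum with no intermediate, so the path should run in one stage.

Now the calculation. Two conventions come at the start: energies are given in electronic energy at B3LYP-D3(BJ)/def2-SVP in the gas phase, unless something else is named, and a barrier is counted from the minimum at the reactant end of the path, and by bond order is meant the Wiberg bond order in the IAO basis, by charge the IAO charge.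

Follow the path from the reactant end and look at the place of H9 between C9 and O2, and at the distance from C1 to N6. Close to the top of the profile, 51% into the stretch of the path in which the bonds change, the electronic energy at B3LYP-D3(BJ)/def2-SVP in the gas phase stands at 60.2 kcal/mol above the minimum at the reactant end of the path; O2-H9 is 1.19 Å long (bond order 0.46), C9-H9 is 1.44 Å long (0.39), C1-N6 is 1.96 Å long (0.50). The top itself is a 60.4 kcal/mol barrier in electronic energy above the minimum at the reactant end of the path at B3LYP-D3(BJ)/def2-SVP in the gas phase. On the same geometries the second method yields a 63.0 kcal/mol barrier in electronic energy above the minimum at the reactant end of the path at ωB97M-V/def2-TZVP//B3LYP-D3(BJ)/def2-SVP in the gas phase. As for the height, the blind forecast of 56.0 kcal/mol for the barrier in electronic energy above the minimum at the reactant end of the path at B3LYP-D3(BJ)/def2-SVP in the gas phase came out 4.4 kcal/mol too low.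

Where on the path is this top? The transition state comes at 53% of the stretch of the path in which the bonds change. Regarding its position, the blind forecast that the transition state would be late holds: judged by how far the bond changes have come, the transition state is late.

The next thing to look at is the same three bonds on the product side of the path. 76% into the stretch of the path in which the bonds change, the electronic energy at B3LYP-D3(BJ)/def2-SVP in the gas phase stands at 53.4 kcal/mol above the minimum at the reactant end of the path; O2-H9 is 1.01 Å long (bond order 0.72), C9-H9 is 1.76 Å long (0.11), C1-N6 is 2.15 Å long (0.19).

Do the bonds change one after the other? For the transfer of the hydrogen, C9-H9 is half changed at 48% of the stretch of the path in which the bonds change, and O2-H9 is half changed at 49% of that stretch. For the bond to nitrogen, C1-N6 is half changed at 51% of that stretch. Turning to the sequence: the blind forecast that O2-H9 would change before C1-N6 along the path stays open: the calculation does not settle it. The forecast that the path would run in one stage holds: along the path the bonds change in one stage.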